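How far along its path does the saddle point of the step below lie, and where does that place the step among others of its class?

At the reactant end of the path, before any bond has started to change, there is one open-chain molecule with a phenyl group at each end, and the reaction as drawn is `c1ccc([C:9](=[O:7])[N-:3][N+:2]#[C:1]c2ccccc2)cc1>>c1ccc(-[c:9]2[o:7][c:1](-c3ccccc3)[n:2][n:3]2)cc1`. As drawn, from left to right, this step is a ring closure of an N-acyl nitrile imine to a 1,3,4-oxadiazole.

The reacting atoms form a chain that runs O7, C9, N3, N2, C1. O7 is the carbonyl oxygen, doubly bonded to C9 and bearing nothing else. C9 carries one phenyl group and is singly bonded to N3. N3 bears the formal negative charge and no hydrogen; its two neighbours are C9 and N2. N2 bears the formal positive charge and is triply bonded to C1. C1 carries the second phenyl group. The molecule as a whole is neutral, with its two formal charges on neighbouring nitrogens.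

The two ends of the chain, O7 and C1, are the atoms that meet. C1-O7 forms, and this new bond closes the ring. No bond of the reactant breaks outright. In a drawing of the product with alternating single and double bonds, C9-O7 drops to a single bond, N3-C9 rises to a double bond, and C1-N2 drops from a triple to a double bond. The bond between the two nitrogens is single on both sides of the drawing, and both formal charges are gone.

The product is a neutral five-membered ring of one oxygen, two nitrogens and two carbons, with a phenyl group on each of its carbons. In this ring O7 stands between C1 and C9, N2 is bonded to C1, and N3 is bonded to C9. One molecule goes in and one comes out, and no atom leaves. C1, one end of the new bond, carries its phenyl group directly. O7, the other end, carries no group, and its neighbour C9 bears the other phenyl group. All four bonds named here run between atoms of the chain of five.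

At B3LYP-D3(BJ)/def2-SVP in the gas phase: electronic energies, counted from the minimum at the reactant end of the path; a bond's progress is the share made of its change in Wiberg bond order between the path's two ends. The barrier comes to 6.5 kcal/mol, the reaction energy to -32.2 kcal/mol. The saddle point in numbers: C1-O7 2.31 Å (bond order 0.21). There the forming bond has come 16% of its way; in its class, 44 steps computed alike, the median is 16% and eight of ten lie between 16% and 17%: this step lies at the lower edge of that span, within a point of its end. Cut in two at their median reaction energy, -31.9 kcal/mol, these steps stand so: the more downhill half has its saddle points at a median of 16%, the other half at 17%: within a point of each other: in this class the two halves do not part; this step is of the more downhill half. Three classes, computed alike and ordered by their median reaction energies, each with that median and, behind it, the median of how far the bonds have come at its saddle points: this step's own class, 44 steps: -31.9 kcal/mol, 16%; 90 steps of the kind a [3,3]-sigmatropic rearrangement of an allylic imidate to an amide (the Overman type): -19.1 kcal/mol, 45%; 159 steps of the kind a loss of dihydrogen from a five-membered ring (a 1,4-elimination across the ring): +9.0 kcal/mol, 47%. Within one point of the median of this step's class: there lie eight of ten or more of its steps, and so much a next step of the class has to allow for. B3LYP-D3(BJ)/def2-SVP puts this step's reaction energy too high: on the same geometries ωB97M-V/def2-TZVP gives -40.9 kcal/mol. At ωB97M-V/def2-TZVP the median reaction energy for this step's class would be about -41 kcal/mol in place of -31.9 kcal/mol.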